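Question: how does the step `O=C(c1ccoc1)[N:7]=[S@:4](c1ccccc1)[CH2:5][CH3:9]>>[CH2:9]=[CH2:5].O=C(c1ccoc1)[NH:7][S:4]c1ccccc1` run, bond by bond, and how high is its barrier?

Answer: S4 carries three groups as drawn: a phenyl ring, N7 by a double bond, and the ethyl group through C5. N7 also bears an acyl group, whose carbonyl carbon is joined to a furan ring. C9 is the methyl end of the ethyl group, next to C5, and it carries H9. On the right of the arrow, the former H9 sits on N7, S4 has lost C5, and C9 and C5 stand as a molecule of their own. H9-N7 forms, H9-C9 breaks and C5-S4 breaks, while C9-C5 rises to a double bond and S4-N7 drops to a single bond.

The step drawn here, read from left to right, is a syn elimination of a sulfilimine over five centres, the nitrogen taking the beta hydrogen, giving an alkene and a sulfenamide.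

From the structures one would expect N7 to take H9 as an internal base. The forecaster thought that the acyl group on N7 would drain some electron density and still leave N7 basic enough for this. It expected a single concerted stage with one saddle point and no hidden intermediate. The transition state should sit near the middle of the path, and H9-C9 should change before H9-N7. The forecaster argued that a nitrogen base would be more effective than an oxygen one, so the barrier should be somewhat lower than that of the related sulfoxide elimination.

Now to the calculation. Throughout, energies are given in electronic energy at B3LYP-D3(BJ)/def2-SVP in the gas phase and a barrier is counted from the minimum at the reactant end of the path, unless something else is named. By bond order is meant the Wiberg bond order in the IAO basis, by charge the IAO charge.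

The atoms to look at on the climb are H9, N7, C9 and C5. 2% of the way along the stretch of the path in which the bonds change, the electronic energy at B3LYP-D3(BJ)/def2-SVP in the gas phase lies 11.4 kcal/mol above the minimum at the reactant end of the path; H9-N7 measures 2.03 Å (bond order 0.05), H9-C9 measures 1.10 Å (0.90), C5-S4 measures 1.93 Å (0.83).

Where does the transition state lie? 55% of the stretch of the path in which the bonds change lies before the transition state.

H9 now stands between N7 and C9, and S4 is still joined to C5. 55% of the way along the stretch of the path in which the bonds change, the electronic energy at B3LYP-D3(BJ)/def2-SVP in the gas phase lies 23.8 kcal/mol above the minimum at the reactant end of the path; H9-N7 measures 1.42 Å (bond order 0.37), H9-C9 measures 1.29 Å (0.53), C5-S4 measures 2.42 Å (0.42).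

On the position of this saddle point, the blind forecast that the transition state would be central holds: early or late is judged here by the bond orders: on average the three forming and breaking bonds have come 46% of their way at the transition state (early under 40%, late over 60%), which makes it central; the place on the way, in per cent of the stretch, is a second measure.

Do H9-C9 and H9-N7 change one after the other? The blind forecast that H9-C9 would change before H9-N7 along the path does not hold: along the path H9-C9 and H9-N7 change together. H9-C9 and H9-N7 are about equally far along at the transition state. The blind forecast that the path would run in one stage holds: along the path the bonds change in one stage.

From the point at 55% of the stretch of the path in which the bonds change, the energy has 30.0 kcal/mol yet to fall to the minimum at the product end of the path. The step has a -6.2 kcal/mol reaction energy in electronic energy between the minima at the two ends of the path at B3LYP-D3(BJ)/def2-SVP in the gas phase.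

How high is the barrier? For the climb, the calculation gives a 34.3 kcal/mol barrier in electronic energy above the minimum at the reactant end of the path at ωB97M-V/def2-TZVP//B3LYP-D3(BJ)/def2-SVP in the gas phase. Right beside it stands a 23.8 kcal/mol barrier in electronic energy above the minimum at the reactant end of the path at B3LYP-D3(BJ)/def2-SVP in the gas phase. The blind forecast of 27.0 kcal/mol for the barrier in electronic energy above the minimum at the reactant end of the path at B3LYP-D3(BJ)/def2-SVP in the gas phase was 3.2 kcal/mol too high.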